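We begin with the atoms that flank each moving bond, and we put case A on the board first: `C[c:5]1ccc[c:2]([c:7]1-[n:8]1/[c:1](=N/NC(=O)c2ccc(O)cc2)sc[c:3]1-[c:6]1ccc(cc1)C)[CH3:4]`. Its moving part, N8-C7, joins a five-membered ring holding sulfur and nitrogen to a benzene ring. Next to the axis of case A, C3 bears an aryl ring, C1 bears a nitrogen substituent, C5 bears a methyl group and C2 bears a methyl group. Now we draw case B beneath it: `c1c(c(-c2[n:9]([CH3:16])[c:14](-[c:11]3[c:13](ccc[cH:15]3)F)[n:10]n2)ccc1Cl)Cl`. Here the moving part, C14-C11, joins a triazole ring to a benzene ring. Around C14-C11 of case B, C13 bears a fluorine, C15 bears a hydrogen, N9 bears a methyl group and N10 is bare.

We compare the two drawings. Each axis links a five-membered ring to a benzene ring, and each ring has a flanking atom on either side of the axis. The axis of case A leaves its five-membered ring at a nitrogen, whereas the axis of case B leaves it at a carbon. Every flanking atom in case A carries a group, whereas each ring of case B keeps one flank open. Away from the axis, case A ends in a chain with a hydroxybenzoyl group, and case B carries a dichlorophenyl ring on the far carbon of its triazole.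

The step, each time, is a rotation around the bond between two aromatic rings, by way of the flat form. We follow that motion from one minimum over the top into the other, on both drawings. Behind both geometries and energies stands the neural network potential OrbMol v2. We walk case A first, edge by edge. At the saddle point C3 of case A faces C2 and C1 faces C5. The twist about N8-C7 of case A reads 5° at the saddle, against about 75° in the form it leaves and about 80° in the form it reaches. On the edge where C3 of case A faces C2, the closest contact at the saddle point is C6···H4 at 2.52 Å. The group joined through C6-C3 of case A turns as well. Now we leave the geometry and write energies beside the drawing. Energies are gas-phase electronic energy, measured from the starting form. The board now carries a 41.3 kcal/mol barrier for case A. Each barrier comes from one starting conformer only. End minus start of case A comes to 0.4 kcal/mol, and the two count as level.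

We repeat the walk on the second drawing. Going through the plane brings N9 of case B past C15 and N10 past C13. The angle between the two ring planes of case B moves from about 45° through 5° in the transition structure to about 60°. At the transition state, where N9 of case B meets C15, H16···H15 is down to 2.06 Å. We then write down a 7.6 kcal/mol barrier for case B, and the second minimum of case B sits 2.5 kcal/mol above the first. The potential approximates ωB97M-V with def2-TZVPD. Both barriers now stand side by side on the board. From case B to case A the barrier goes up by 33.7 kcal/mol. We keep two cautions beside that gap, and the first concerns the drawings themselves. These are different molecules, so a gap in barrier need not come from the axis alone. The second caution concerns the path we walked. A single saddle point was located for each molecule, and more may exist.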